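How does `[CH2:2]=[CH:4][CH2:1][O:9][c:7]1ccc[c:8](-c2ccc(F)cc2)[cH:6]1` rearrange into `C=CC[C@H]1C(=O)C=CC=C1c1ccc(F)cc1`, and how high is the barrier of this step?

On the ring that carries the ether, C7 bears O9, and O9 carries the allyl chain of C1, C4 and C2, with C1 as the methylene next to the oxygen and C2 as the terminal alkene carbon. C6 is the ring carbon next to C7 and carries a hydrogen. C8, on the other side of C6, bears the fluorophenyl group. Comparing the two structures, the new bond C6-C2 forms and O9-C1 breaks. C7-O9 rises to a double bond and C1-C4 rises to a double bond, while C4-C2 drops to a single bond. In the ring, C6-C7 and C8-C6 each drop to a single bond. In the product C7 is a carbonyl carbon, and C6 bears its hydrogen and the allyl chain, now attached through C2, with C1 as the new methylene end. The transition state of this path is a boat: six of the seven labelled atoms form a ring, and a bond that changes lies outside it.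

The forecaster judged the step to be a Claisen rearrangement. It expected the boat to carry some penalty from eclipsing along the forming and breaking bonds. The forecaster thought that the fluorophenyl group on C8 would neither strongly help nor hinder the step. It therefore expected a barrier typical of such rearrangements. The forecaster reasoned that O9-C1 would change before C6-C2, since cleavage of this relatively weak allyl-oxygen bond would start the motion. The transition state was expected to be central. The forecaster pictured one saddle and no intermediate, so it expected one stage.

Bond orders are Wiberg bond orders in the IAO basis. The level is B3LYP-D3(BJ)/def2-SVP in the gas phase and the energies are given in electronic energy, unless something else is named; a barrier is counted from the minimum at the reactant end of the path.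

Along the path, the two bonds to watch are C6-C2 and O9-C1. Take the distance from the ring carbon to the far end of the chain, and the bond at the oxygen: 27% into the stretch of the path in which the bonds change, the electronic energy at B3LYP-D3(BJ)/def2-SVP in the gas phase stands at 30.5 kcal/mol above the minimum at the reactant end of the path; C6-C2 is 2.53 Å long (bond order 0.10), O9-C1 is 1.85 Å long (0.61).

Where along this stretch does the top of the profile lie? The transition state lies at 55% of the stretch of the path in which the bonds change. The blind forecast that the transition state would be central holds: judged by how far the bond changes have come, the transition state is central.

How high is that saddle? The calculation gives a 37.4 kcal/mol barrier in electronic energy above the minimum at the reactant end of the path at B3LYP-D3(BJ)/def2-SVP in the gas phase. Beside it stands a 44.8 kcal/mol barrier in electronic energy above the minimum at the reactant end of the path at ωB97M-V/def2-TZVP//B3LYP-D3(BJ)/def2-SVP in the gas phase. The blind forecast of 34.0 kcal/mol for the barrier in electronic energy above the minimum at the reactant end of the path at B3LYP-D3(BJ)/def2-SVP in the gas phase came out 3.4 kcal/mol too low.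

The same two bonds can then be looked at near the close of the stretch, where 99% into the stretch of the path in which the bonds change, the electronic energy at B3LYP-D3(BJ)/def2-SVP in the gas phase stands at 23.2 kcal/mol above the minimum at the reactant end of the path; C6-C2 is 1.69 Å long (bond order 0.86), O9-C1 is 2.54 Å long (0.03).

Do the two bonds change together or one after the other? O9-C1 reaches half of its change at 37% of the stretch of the path in which the bonds change, and C6-C2 reaches half of its change at 64% of that stretch. O9-C1 is further along than C6-C2 at the transition state. The blind forecast that O9-C1 would change before C6-C2 along the path holds: along the path O9-C1 changes before C6-C2.

As for the profile as a whole, the forecast that the path would run in one stage holds: the path runs in one stage.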